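At the transition state of the step drawn below, which of the new carbon-carbon bonds is the shorter? The reaction reads `c1(/C=C/C=C/[CH:4]=[CH:2]/C(N2CCCCC2)=O)cc(O)c(O)cc1.C1[CH:1]=[CH:6][CH:5]=[CH:3]1>>[CH:5]1[C@H:3]2C[C@H:1]([C@@H:2](C(N3CCCCC3)=O)[C@@H:4]2/C=C/C=C/c2cc(O)c(O)cc2)[CH:6]=1`. As drawn, the step is a Diels-Alder reaction.

Reading the drawing, C4-C3 and C2-C1 form. In the same step C2-C4 drops to a single bond, C3-C5 and C6-C1 each drop to a single bond, and C5-C6 becomes a double bond. The reacting alkene of the substrate is the one next to the carbonyl group, and the other double bonds of the chain appear unchanged in the product. C2 carries the amide carbonyl carbon, whose nitrogen belongs to a six-membered ring. C4 carries the rest of the chain: two conjugated carbon-carbon double bonds and a benzene ring with two adjacent hydroxyl groups. In the cyclopentadiene, C1 and C3 are the ring carbons joined to the methylene carbon, and in the product that methylene carbon bridges them. C2 and C4 thus bear different groups. Do the new bonds have one length at the transition state, or two different lengths? OrbMol v2 (a neural network potential) provided the energies and structures. The potential was trained to match ωB97M-V/def2-TZVPD. Geometries and energies both carry a correction from a small network taught on similar steps at the potential's target DFT level.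

C2-C1 at the transition state, 2.23 Å, is longer than C4-C3, 2.15 Å. Set beside these, the calculation places C4-C3 at 1.57 Å at the end of the path and C2-C1 at 1.57 Å at the product end.

Here the charges and the Wiberg bond orders come from GFN2-xTB. How far have the bonds changed at this saddle point? The forming bonds appear as C4-C3 with a bond order of 0.33 at the transition state and C2-C1 with a bond order of 0.31. Within the substrate, the alkene shows C2-C4 with a bond order of 1.41. Within the carbon frame of the cyclopentadiene, the computed values are C3-C5 with a bond order of 1.46, C5-C6 with a bond order of 1.40 and C6-C1 with a bond order of 1.46.

Between the substrate and the cyclopentadiene, which gives up charge and which takes it up? The cyclopentadiene has given up electron density at the saddle point, and the substrate has taken up electron density at the saddle point.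

How high does this saddle point stand, and where do the products lie? Here, the scale is gas-phase electronic energy, from the isolated molecules. The computation yields a 15.0 kcal/mol barrier. The step as a whole carries a -24.7 kcal/mol reaction energy, between the separated, relaxed molecules of both sides. The barrier is that of a single initial conformer. The carbonyl group on the alkene lies under the diene (endo), and the other approach is not told here.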